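In `CC(C)(C)O[C:1](=[CH2:2])[CH2:3][Se@@:9](C)=[O:6]>>CC(C)(C)O[C:1]([CH2:2][O:6][Se:9]C)=[CH2:3]`, a tert-butoxy group sits on C1, the middle carbon of the three-carbon chain C2, C1, C3, and is joined to it through its ether oxygen. The tert-butyl carbon of that group carries three methyl groups. C1 is doubly bonded to the terminal methylene C2 and singly bonded to the methylene C3, and this part of the reactant is an enol ether. C2 and C3 each carry two hydrogens. C3 is also bonded to Se9, a stereocentre as drawn, and Se9 bears a methyl group and the oxygen O6, drawn doubly bonded to selenium. The reactant is a selenoxide at this end of the chain. In the reaction, C2-O6 forms and C3-Se9 breaks. C2-C1 drops to a single bond, C1-C3 rises to a double bond, and Se9-O6 drops to a single bond. At the transition state, C2, C1, C3, Se9 and O6 form a ring of five atoms. In the product, the chain ends in the new linkage from C2 through O6 to Se9, and C3 has become the terminal methylene of the enol ether. For this reaction's class there is a card (a summary in numbers, counted over reactions of one class), made from 33 reactions that we computed ourselves; as drawn, each is a [2,3]-sigmatropic rearrangement of an allylic sulfoxide or selenoxide (the Mislow-Evans type); they all start from allyl methyl selenoxide, or an allyl methyl selenoxide with a group on the middle carbon or an (E) group on the far end carbon of the allyl part. All energies here are electronic, at ωB97M-V/def2-TZVP//B3LYP-D3(BJ)/def2-SVP in the gas phase, and a barrier is measured from the minimum at the reactant end of the path. On the card the middle eight tenths of the barriers run from 14.9 kcal/mol to 19.0 kcal/mol, around a median of 16.5 kcal/mol. How far the median of the others carries as an estimate, the members show: left out in turn and given it, they are missed by 1.3 kcal/mol on the mean; for 82% of them it lies within two kcal/mol. The other members' median gives this reaction 16.5 kcal/mol. 19.0 kcal/mol is the barrier from this reaction's own calculation. Held against the range that eight in ten of the card's barriers fill, this barrier lies at its upper edge, within 0.1 kcal/mol of that end. By 2.5 kcal/mol the estimate is too low: a miss larger than the card's mean error, 1.3 kcal/mol. At the saddle point, C2-O6: between 2.06 Å and 2.15 Å in eight of ten of the card's reactions, 2.12 Å by the card's estimate, 2.16 Å in the calculation; C3-Se9: between 2.42 Å and 2.60 Å in eight of ten of the card's reactions, 2.50 Å by the card's estimate, 2.56 Å in the calculation.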